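Seeing `COC(=O)C[S@:4]([S:9][CH2:6]C)=[O:8]>>C[CH:6]=[S:9].COC(=O)C[S:4][OH:8]`, the forecaster thought of the sulfinyl oxygen O8 reaching back across the sulfur-sulfur bond toward H6 on C6.

As drawn, from left to right, this step is a syn elimination of a thiosulfinate over five centres, giving a thiocarbonyl compound and a sulfenic acid.

What do the drawn structures give? In the reactant, S4 bears O8, S9 and a methylene end that leads to the ester group. S9 bears C6, and C6 carries a methyl group and H6. Reading across the arrow, H6-O8 forms, H6-C6 breaks and S9-S4 breaks. C6-S9 rises to a double bond and S4-O8 drops to a single bond. The reacting atoms H6, C6, S9, S4 and O8 make up a ring of five atoms.

What price did the forecaster set on these changes? The forecaster reasoned that a carbon-hydrogen bond and a sulfur-sulfur bond would have to break while only a weak carbon-sulfur pi bond and an oxygen-hydrogen bond would be gained. The barrier should be somewhat lower than for analogous sulfoxide eliminations because the sulfur-sulfur bond was thought to be weaker than a carbon-sulfur bond. The methyl on C6 was expected to help a little. The ester group should weaken the sulfur-sulfur bond slightly and should make the sulfinyl oxygen less basic. The forecaster judged that these effects would largely cancel.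

What shape did the forecaster give the transition state? The forecaster expected the hydrogen to be roughly midway across, so the H6-C6 bond should be clearly stretched. The forecaster reasoned that S9-S4 would be long and soft at the start and would stretch without yet breaking. The transition state should sit midway along the path, with the hydrogen near its midpoint and the heavy-atom bond partly broken.

How high is the climb? For all that comes next, unless the sentence names something else, read every energy as electronic energy at ωB97M-V/def2-TZVP on geometries from B3LYP-D3(BJ)/def2-SVP in the gas phase and every barrier as measured from the minimum at the reactant end of the path. The calculation arrives at a barrier of 29.9 kcal/mol at ωB97M-V/def2-TZVP//B3LYP-D3(BJ)/def2-SVP in the gas phase, in electronic energy, above the minimum at the reactant end of the path. The blind forecast of 27.0 kcal/mol for the barrier in electronic energy above the minimum at the reactant end of the path at ωB97M-V/def2-TZVP//B3LYP-D3(BJ)/def2-SVP in the gas phase turned out 2.9 kcal/mol too low.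

What separates the two ends of the step? Across the whole step comes a 14.1 kcal/mol reaction energy at ωB97M-V/def2-TZVP//B3LYP-D3(BJ)/def2-SVP in the gas phase, in electronic energy, between the minima at the two ends of the path.

How far has the hydrogen moved from its carbon? The computed path runs from H6-C6 measuring 1.11 Å at the reactant end of the path to H6-C6 measuring 1.35 Å at the transition state. The forecast of 1.35 Å for H6-C6 turned out exactly right, which counts as a hit.

What of its new partner? Toward O8 the computed path holds H6-O8 measuring 1.24 Å and H6-O8 measuring 0.98 Å at the product end of the path.

And the sulfur-sulfur bond? In the calculation its path runs from S9-S4 measuring 2.21 Å at the reactant end of the path to S9-S4 measuring 2.63 Å at the transition state. The forecast of 2.60 Å for S9-S4 turned out 0.03 Å too short, which counts as a hit.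

What do the electrons do meanwhile? Here bond orders are Wiberg bond orders in the IAO basis and charges are IAO charges, at B3LYP-D3(BJ)/def2-SVP. The bonds to the hydrogen show a bond order of 0.44 for H6-O8 at the transition state and a bond order of 0.44 for H6-C6. The sulfur atoms and their neighbours show a bond order of 0.39 for S9-S4 and a bond order of 1.36 for C6-S9, along with a bond order of 1.12 for S4-O8. The sulfinyl pair starts with S4 with a charge of 0.97 e at the reactant end of the path and O8 with a charge of -0.79 e. The optimised saddle point has S4 with a charge of 0.68 e at the transition state and O8 with a charge of -0.64 e.

How far has each bond come? H6-O8 has covered 52% of the way to its product bond order, and H6-C6 has covered 52% of the way to its product bond order. For the remaining bond, S9-S4 has covered 50% of the way to its product bond order. On average the three forming and breaking bonds stand at 51% of their change in bond order. At the transition state, H6-O8, H6-C6 and S9-S4 are about equally far along, with a synchronicity of 0.99 at the transition state. Along the path the bonds change in one stage. The blind forecast that the transition state would be central holds: this is a central transition state.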